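I begin with what the drawings show. One reactant is `[H]/N=[C:4](\N)[O:7]N`. Its carbon C4 carries an imine nitrogen, an amino group and the oxygen O7, and O7 in turn bears an amino group. The other reactant is `C[C:9](N)=[O:1]`. Its carbon C9 carries a methyl group, an amino group and the doubly bonded oxygen O1. The product is one molecule, `[H]/N=[C:4](/N)[O:1][C:9](C)(N)[O:7]N`.

Now I list the bonds. C9-O7 forms. O1-C4 forms. C4-O7 breaks. C9-O1 drops to a single bond. The reacting atoms C4, O7, C9 and O1 form a ring of four atoms at the transition state.

What would one say from the structures alone? The forecaster reasoned that a four-membered arrangement with nothing to relay a proton or steady the charges should cost a great deal of energy. It reasoned that both partners would give up conjugation, and that C4 should be a poor electrophile because two nitrogens and an oxygen sit on it. The forecaster judged O1 a fairly good nucleophile thanks to donation from its neighbouring nitrogen. It thought that addition at a trigonal carbon would come before release of the leaving group, and that the aminooxy group should leave poorly unless C9 helps. The forecaster therefore expected O1-C4 to be largely made at the saddle point and C4-O7 to be stretched. It guessed that O1-C4 would be further along than C4-O7.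

Bond orders (Wiberg, IAO basis) and IAO charges are ours, at B3LYP-D3(BJ)/def2-SVP on the geometries of the RGD1 data set. The saddle point and the energies are that set's own: electronic energies at B3LYP-D3/TZVP in the gas phase, each side as the set optimised it, each molecule on its own. The set assigned the saddle point to this reaction with a trained classifier, and it reports no path followed from it at a DFT level.

I take the geometry next. The optimised saddle point has lengths of 1.95 Å for C9-O7 and 1.76 Å for O1-C4 and 1.85 Å for C4-O7 at the transition state. For the forming bond at C4: the forecast of 1.50 Å for O1-C4 is 0.26 Å shorter than the calculated value. The forecast of 1.85 Å for C4-O7 is exactly the calculated value and counts as a hit.

How far has each bond come? In shares of bond order, C9-O7 has made 35% of its change in bond order, O1-C4 has made 48% of its change in bond order, and C4-O7 has made 61% of its change in bond order. For the two bonds at O7, at the transition state, C4-O7 is further along than C9-O7. As to the two bonds at C4, the blind forecast that O1-C4 would be further along than C4-O7 at the transition state has the numbers leaning against it: they put C4-O7 ahead, though not by enough on every measure for a firm call. I note also that on average the three forming and breaking bonds stand at 48% of their change in bond order at the transition state, and this is a central transition state.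

Now the energies. How high is the climb? The calculation finds a 46.0 kcal/mol barrier above the separate reactants. On that height, the blind forecast of 52.0 kcal/mol for the barrier lies 6.0 kcal/mol over the calculated value. The two sides compare through a 2.6 kcal/mol reaction energy. The way back has a reverse barrier above the product that comes to 43.4 kcal/mol.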